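`C/[CH:7]=[N+:2](/C)[O-:6].C/[CH:3]=[N:5]/C>>C[C@@H:7]1[N:2](C)[O:6][C@@H:3](C)[N:5]1C`

`C=C/[CH:7]=[N+:2](/C)[O-:6].C/[CH:3]=[N:5]/C>>C=C[C@@H:7]1[N:2](C)[O:6][C@@H:3](C)[N:5]1C`

One class holds both reactions shown: taken from left to right as drawn, either one is a 1,3-dipolar cycloaddition of a nitrone to an imine.

From the methyl member to the vinyl member, one group is changed: the group on C7 is methyl in the methyl member and vinyl in the vinyl member. The left-hand side of each reaction holds two molecules, a nitrone and an imine. In the nitrone, C7 is doubly bonded to N2, and N2 also carries a methyl group and O6, with a positive formal charge on N2 and a negative one on O6. In the imine, C3 bears a methyl group and is doubly bonded to N5, which bears a methyl group of its own. The right-hand side of each reaction is a single molecule, built on a five-membered ring of C7, N2, O6, C3 and N5. Two bonds form, C7-N5 and O6-C3. C7-N2 drops to a single bond, and N5-C3 drops to a single bond. What is gone on the right-hand side is the second bond of each of those double bonds, along with the formal charges on N2 and O6. The changed group stands directly on C7, an atom whose bonds change, on both sides: on the left-hand side C7 is the carbon of the nitrone's double bond, and on the right-hand side it is the ring carbon between N2 and N5.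

The same structures, optimised at B3LYP-D3(BJ)/def2-SVP, are used for both kinds of energy, and the harmonic frequencies come from that level; either member's reaction energy is a difference between the separate, relaxed molecules of the two sides: right-hand side less left-hand side; reaction energies are ranked with their signs, the more negative being the lower, and not ranked at 1.0 kcal/mol or less apart; the reaction energies compared come from the single level B3LYP-D3(BJ)/def2-SVP, for the gas phase; the conditions behind a free energy are an ideal gas at 1 atm for each molecule, and 298.15 K; where two molecules become one, the free motion of two is traded for vibration in one, and the entropy so lost puts the reaction energy in free energy above the electronic one.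

Taken in electronic energy, the reaction energy is -20.2 kcal/mol in the methyl member's case and -15.0 kcal/mol in the vinyl member's; the two differ by 5.2 kcal/mol, with the methyl member the lower.

The methyl member's reaction energy in free energy amounts to -2.0 kcal/mol, the vinyl member's to 2.2 kcal/mol; the two differ by 4.2 kcal/mol, with the methyl member the lower.

Run the vinyl member's reaction forwards and the methyl member's backwards, on paper: the energy of that exchange is the vinyl member's reaction energy less the methyl member's.

The shifts from electronic energy to free energy are +18.2 kcal/mol (the methyl member) and +17.2 kcal/mol (the vinyl member): the difference goes from +5.2 kcal/mol to +4.2 kcal/mol, a change of 1.0 kcal/mol.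

In this class, where 30 pairs of 44 reactions are counted, signs aside, the median is 17.4 kcal/mol for a reaction energy's shift and 0.3 kcal/mol for a difference's change, and 0.9 kcal/mol bounds the change in eight pairs out of ten; for the 23 pairs that can be ranked in electronic energy, the ranking in free energy is the same in 21, reversed in none and too close to call in 2; this pair is part of that count.

For a pair of the class that was not counted, carry the difference in electronic energy over unchanged; eight times out of ten the difference in free energy lies within 0.9 kcal/mol of that; the lower member stays the lower in 21 of 23 pairs that can be ranked; single reaction energies are shifted at least twice as much, 17.4 kcal/mol against 0.3 kcal/mol in the median; the accuracy of the harmonic treatment is not what these counts test.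

Held against that rule, this pair's difference changes by 1.0 kcal/mol, outside the rule's 0.9 kcal/mol; the methyl member stays the lower member, in electronic energy and in free energy.

How often such an estimate holds was counted on some computed cases of the class; for further cases it may hold less often.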